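Look at what sits on the reacting atoms in `CS(=O)(=O)[N:5]=[N+:6]=[N-:1].C[Si](C)(C)[C:2]#[CH:3]>>C[Si](C)(C)[c:2]1[n:1][n:6][n:5](S(C)(=O)=O)[cH:3]1`. In the azide, N5 carries the sulfonyl group, and N1 is the bare end of the chain of three nitrogens. In the alkyne, C2 carries the silyl group and C3 carries a hydrogen. Which bonds must form? N5-C3 and N1-C2. The product as drawn has a five-membered ring.

As drawn, from left to right, this step is a 1,3-dipolar cycloaddition of an azide to an alkyne.

What might someone say from these structures alone? The forecaster reasoned that the alkyne must bend and that the azide must give up its linear arrangement. It reasoned that the sulfonyl group would make the azide a good acceptor. It expected a barrier below that of a plain alkyl azide. It thought that the silyl alkyne was not an activated partner. And the far end of the path? The forecaster expected two pi bonds to be traded for two sigma bonds and a new aromatic ring to be gained. It concluded that nothing would offset this gain.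

Now you need a number, so let us fix terms: unless something else is named, an energy here is an electronic energy at ωB97M-V/def2-TZVP on geometries from B3LYP-D3(BJ)/def2-SVP in the gas phase and a barrier is counted from the separated molecules.

How high is the climb? The calculation finds a barrier of 17.4 kcal/mol at ωB97M-V/def2-TZVP//B3LYP-D3(BJ)/def2-SVP in the gas phase, in electronic energy, above the separated molecules.

The blind forecast of 23.0 kcal/mol for the barrier in electronic energy above the separated molecules at ωB97M-V/def2-TZVP//B3LYP-D3(BJ)/def2-SVP in the gas phase was 5.6 kcal/mol too high.

Now walk along the ladder of energies with me. The next rung holds a barrier of 18.1 kcal/mol at ωB97M-V/def2-TZVP//B3LYP-D3(BJ)/def2-SVP in the gas phase, in electronic energy with zero-point energy, above the separated molecules. The rung after that holds a barrier of 17.8 kcal/mol at ωB97M-V/def2-TZVP//B3LYP-D3(BJ)/def2-SVP in the gas phase, in enthalpy, above the separated molecules. And free energy? Here you meet a barrier of 30.0 kcal/mol at ωB97M-V/def2-TZVP//B3LYP-D3(BJ)/def2-SVP in the gas phase, in free energy (harmonic, 1 atm), above the separated molecules.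

What about the soft vibrations? The treatment of low modes after Grimme gives each vibration an entropy between that of a harmonic oscillator and that of a free rotor, the softer the vibration the closer to the rotor, while zero-point energy and enthalpy stay harmonic. With that treatment you have a barrier of 31.2 kcal/mol at ωB97M-V/def2-TZVP//B3LYP-D3(BJ)/def2-SVP in the gas phase, in free energy (low modes after Grimme, 1 atm), above the separated molecules.

Then change the standard state. The harmonic treatment now gives a barrier of 28.1 kcal/mol at ωB97M-V/def2-TZVP//B3LYP-D3(BJ)/def2-SVP in the gas phase, in free energy (harmonic, 1 M), above the separated molecules. Its counterpart with treated low modes is a barrier of 29.3 kcal/mol at ωB97M-V/def2-TZVP//B3LYP-D3(BJ)/def2-SVP in the gas phase, in free energy (low modes after Grimme, 1 M), above the separated molecules.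

Where does the step lead? The path spans a reaction energy of -54.3 kcal/mol at B3LYP-D3(BJ)/def2-SVP in the gas phase, in electronic energy, between the minima at the two ends of the path. The same path also spans a reaction energy of -55.1 kcal/mol at ωB97M-V/def2-TZVP//B3LYP-D3(BJ)/def2-SVP in the gas phase, in electronic energy, between the minima at the two ends of the path. The step carries a reaction energy of -60.1 kcal/mol at ωB97M-V/def2-TZVP//B3LYP-D3(BJ)/def2-SVP in the gas phase, in electronic energy, between the separate, relaxed molecules of the two sides.

The blind forecast of -57.0 kcal/mol for the reaction energy in electronic energy between the separate, relaxed molecules of the two sides at ωB97M-V/def2-TZVP//B3LYP-D3(BJ)/def2-SVP in the gas phase was 3.1 kcal/mol too high.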